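Exam question: for the step `C1(=O)O[C@]([C@]([O-:1])([NH+:10]2CCCC2)OC)(CC(=C1Sc1ccccc1Cl)O)c1ccccc1.[nH:3]1cccc[c:2]1=[O:9]>>c1ccc(cc1)[C@]1([C@@](OC)([N:10]2CCCC2)[OH:1])OC(=O)C(=C(O)C1)Sc1c(Cl)cccc1.c1[c:2]([n:3]ccc1)[OH:9]`, what is the barrier, and how long are N10-H10 and H10-O9 at the transition state?

The forecaster could see the structures, the bonds that change, the level, the medium and the question; it could see no number from the calculation. What happens here is a proton relay via 2-pyridone that turns a zwitterionic tetrahedral adduct into the neutral form. In the substrate, O1 carries the negative charge, and N10, a member of a five-membered ring, carries the positive charge and H10. In the pyridone, N3 carries H3, and O9 is double-bonded to C2. The bonds O1-H3 and H10-O9 form, and the bonds N10-H10 and N3-H3 break. In the products, O1 carries the former H3 and O9 carries the former H10.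

The forecaster reasoned that nothing would stabilise this separation of charge in the gas phase. It expected that neutralising the charge should release a lot of energy, even after paying for what it mistook for the less favoured tautomer of the pyridone; in the gas phase the hydroxy form is in fact slightly the more stable. The forecaster pictured the partners in a ring of weak contacts, with the heavy atoms close and little reorganisation needed. It judged O1 the strongest base present and expected H3 to move first. It reasoned that H10 would then move from N10 to O9. The forecaster concluded that a strongly downhill step should have a transition state early for this transfer of H10. H10 was expected to sit nearer N10 than O9 there, with N10-H10 stretched moderately. The forecaster argued that exothermicity and pre-organisation should keep the barrier down, and it thought that the attraction between the charged sites should help too.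

The origin of structures and energies is a neural network potential named OrbMol v2. Barriers start from the minimum on the reactant side, as gas-phase electronic energy; at the start of the path the molecules lie together as one complex. The step comes with a barrier of 3.9 kcal/mol. The blind forecast of 3.0 kcal/mol for the barrier was 0.9 kcal/mol too low. For the whole step there is a reaction energy that comes to -0.8 kcal/mol from one end of the path to the other, with the products still together as one complex. At this level, and from complex to complex, the step is less downhill than the forecaster expected. Just one starting arrangement and conformer of the partners was followed.

Now the geometry. The bond orders are Wiberg values, taken from GFN2-xTB. Take H3, the hydrogen that goes from N3 to O1. The computation gives N3-H3 of length 1.06 Å at the path's start and N3-H3 at 1.35 Å in the transition state. On O1, the optimised structures show O1-H3 measuring 1.15 Å in the transition state and O1-H3 at 0.99 Å at the product end. Around H3 the calculation gives N3-H3 with a bond order of 0.36 in the transition state and O1-H3 with a bond order of 0.51.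

As drawn, O9 is double-bonded to C2 in the pyridone and single-bonded to it in the product. The computed structure gives O9-C2 with a bond order of 1.40 at the saddle point. Around H10 the same structure shows N10-H10 with a bond order of 0.70 and H10-O9 with a bond order of 0.18.

Now N10-H10. Its computed lengths are N10-H10 at 1.04 Å at the reactant end and N10-H10 at 1.09 Å in the transition state. The forecast of 1.15 Å for N10-H10 lay 0.06 Å too long.

Then H10-O9. The optimised geometries give an H10-O9 length of 1.01 Å at the product end of the path and H10-O9 at 1.51 Å at the saddle point. The guess of 1.40 Å for H10-O9 came out 0.11 Å too short. The potential was fitted to ωB97M-V/def2-TZVPD. To match DFT on steps of this kind, the energy of the saddle point was lowered by three tenths of a kcal/mol. Electronic energies hold no zero-point energy, while a hydrogen moves in this step.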